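`[RhH:3]<-1(<-[C-]#[O+])(<-[C-]#[O+])(<-[CH:1](Cc2c3cc(O)ccc3nn2-c2ccc(O)cc2)=[CH2:2]1)<-[P](C)(C)C`

The organic partner is a terminal alkene, held side-on on Rh3 through C1 and C2. C1 carries a methylene group that leads to a fused ring system: a benzene ring with a hydroxy group, joined to a ring with two neighbouring nitrogens, and a hydroxyphenyl group sits on the nitrogen next to the carbon that holds the methylene. Here is the step: `[RhH:3]<-1(<-[C-]#[O+])(<-[C-]#[O+])(<-[CH:1](Cc2c3cc(O)ccc3nn2-c2ccc(O)cc2)=[CH2:2]1)<-[P](C)(C)C>>[Rh:3](<-[C-]#[O+])(<-[C-]#[O+])([C@H:1](Cc1c2cc(O)ccc2nn1-c1ccc(cc1)O)[CH3:2])<-[P](C)(C)C`.

The change drawn is an insertion of an alkene into a rhodium-hydrogen bond that gives the branched alkyl. First, how to read the drawing. An arrow marks a ligand atom that lends electrons to the metal, and neighbouring carbons with arrows are held side-on as one unit. OrbMol v2 (a neural network potential) supplied energies and geometries. Now for what sits on the metal. The ligands of Rh3 at the start include trimethylphosphine and two carbon monoxide ligands, and H3 and the alkene complete the set. Next come the atoms that move. By the drawing, C2-H3 forms, and Rh3-H3 and Rh3-C2 break. In the end drawing, C1 sits on Rh3 through an ordinary single bond, and C2 has become a methyl group on C1. The metal keeps its phosphine and both carbonyls throughout. The fused rings and both hydroxy groups just ride along, and their atoms stay off the metal in both drawings.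

The drawing leaves a few things open, so here are my questions. Is the alkene lined up with H3 from the outset? How far has H3 moved from Rh3 at the top of the climb, and how far is it from C2 there? What does the step cost, and does it run downhill?

Take the alignment first. At the start the alkene lies across the line from Rh3 to H3, so its turn is part of the climb. Now the bond to the travelling hydrogen. Rh3-H3 is 1.56 Å in the reactant form and 1.62 Å at the saddle. C2-H3 moves from 1.60 Å at the saddle point to 1.09 Å in the product form. Then the metal's hold on the alkene carbons. Rh3-C2 is 2.21 Å at the transition state, and Rh3-C1 is 2.12 Å at the transition state. The alkene's own bond comes next. C1-C2 runs from 1.39 Å through 1.44 Å at the saddle to 1.53 Å. Two angles pin down the geometry at the top. The angle C1-Rh3-H3 is 75° in the transition structure, and the angle Rh3-H3-C2 measures 87° at the saddle point.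

On to the energies. OrbMol v2 imitates ωB97M-V/def2-TZVPD; a small network taught at this level on similar steps corrected its electronic energies. Zero-point energy is missing from the electronic energies, while a hydrogen moves in this step. The measure is gas-phase electronic energy, from the starting minimum. Getting over the top takes an 18.5 kcal/mol barrier. The path started from a single initial conformer. The second minimum sits 4.6 kcal/mol below the first. From there, the product form faces a return barrier of 23.1 kcal/mol. Two limits go in my notes here. One arrangement of the ligands was computed. To finish, this step stands alone. Only this step of the cycle was calculated.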